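Two bonds have to be broken and two others have to gain in order in `FC(F)(F)c1ccc(-[c:1]2[n:4][n:3][n:6](-c3ccccc3)[n:8]2)cc1>>FC(F)(F)c1ccc([C:1]#[N+:8][N-:6]c2ccccc2)cc1.[N:4]#[N:3]`: C1-N4 and N6-N3 break, while C1-N8 and N3-N4 are the two whose order increases.

As drawn, from left to right, this step is a loss of dinitrogen from a 2,5-disubstituted tetrazole to a nitrile imine.

The reactant `FC(F)(F)c1ccc(-[c:1]2[n:4][n:3][n:6](-c3ccccc3)[n:8]2)cc1` is a five-membered ring of one carbon and four nitrogens, with two substituents on it. Its one carbon, C1, carries a phenyl ring, and that phenyl ring bears a trifluoromethyl group para to C1. N6 carries a phenyl group with no substituent of its own. The remaining ring atoms, N3, N4 and N8, carry no substituent at all. Going round the ring from C1, the atoms run N4, N3, N6, N8 and back to C1. So the two substituted atoms, C1 and N6, are separated on one side by N8 alone and on the other side by the pair N3 and N4. The reactant is drawn with no formal charges.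

Breaking C1-N4 and N6-N3 cuts the ring on the side of the pair, and N3 and N4 leave as one molecule, `[N:4]#[N:3]`, dinitrogen, in which N3-N4 is drawn as a triple bond. What remains is `FC(F)(F)c1ccc([C:1]#[N+:8][N-:6]c2ccccc2)cc1`, the nitrile imine, an open chain running from C1 through N8 to N6. In this chain C1-N8 is drawn as a triple bond, N8 carries a formal positive charge and N6 a formal negative charge. The substituents stay where they were in the reactant: the trifluoromethyl-bearing phenyl ring on C1, the plain phenyl group on N6. One molecule is drawn on the left and two on the right. Every bond that changes lies within the tetrazole ring, and no connection arises between atoms that were apart in the reactant. How far the two breaking bonds have come at the saddle point is a matter for the path followed down from it to both ends.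

A bond's progress is the share made of its change in Wiberg bond order from end to end of the path; the energies, electronic, in the gas phase, at B3LYP-D3(BJ)/def2-SVP, count from the minimum at the reactant end of the path. The step has a barrier of 39.0 kcal/mol and a reaction energy of +18.8 kcal/mol. At the saddle point C1-N4 measures 1.80 Å (bond order 0.51) and N6-N3 measures 2.25 Å (bond order 0.27). At the saddle point the two breaking bonds have come 70% of their way on the mean; its class, 74 steps computed alike, has a median of 68%, with eight of ten from 67% to 71%: this step lies at the upper edge of that span, within a point of its end. Of these steps the half with a reaction energy of +20.4 kcal/mol or under has its saddle points at a median of 68%, the other half at 69%: within a point of each other: in this class the two halves do not part; this step is of the less uphill half. Its class beside two others computed alike, in the order of their median reaction energies; each gives that median and the median of how far the bonds have come at the saddle points: a 1,3-dipolar cycloaddition of an azomethine imine to an alkene, 120 steps: -37.5 kcal/mol, 31%; a transfer of two hydrogens from an amine borane to a carbonyl group, 97 steps: -15.3 kcal/mol, 38%; this step's class, 74 steps: +20.4 kcal/mol, 68%. Within 3 points of the median of this step's class: there lie eight of ten or more of its steps, and so much a next step of the class has to allow for.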